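At the reactant end of the path, before any bond has started to change, every heavy atom of the step still belongs to one molecule, and the reaction as drawn is `CCC(=O)c1ccccc1[C:1]1=[CH:4][C:3](=[O:5])[C:8](=[O:6])[O:10]1>>CCC(=O)c1ccccc1[C:1]([CH:4]=[C:3]=[O:5])=[O:10].[C-:8]#[O+:6]`. As drawn, from left to right, this step is a loss of carbon monoxide from a furan-2,3-dione to an alpha-oxoketene. The reactant holds two rings: a benzene ring and a five-membered ring of four carbons and one oxygen. Walking round the second ring gives C1, C4, C3, C8 and O10, with O10 closing back onto C1. C1 and C4 are joined by a double bond. C3 carries O5 as a ketone oxygen, and C8 carries O6 as a carbonyl oxygen, and the two carbonyl groups stand side by side in the ring, joined by the C8-C3 bond. C8 and O10 are the carbonyl carbon and the single-bonded oxygen of a cyclic ester group. C4 bears one hydrogen. C1 bears the benzene ring directly. On that benzene ring, the carbon next to the one joined to C1 carries a propanoyl group, which appears unchanged on the product side. Two bonds break in this step, O10-C8 and C8-C3. Both belong to C8, and with them gone C8 has O6 as its sole partner and departs as carbon monoxide, drawn with a formal negative charge on C8 and a formal positive charge on O6. The C8-O6 bond rises to a triple bond. No new bond forms between atoms that were apart; the remaining changes are changes of order between atoms that stay bonded. The five-membered ring is opened. O10 stays on C1, and the O10-C1 bond rises to a double bond, giving a ketone carbon at C1 between the benzene ring and C4. The C4-C1 bond drops to a single bond. The C3-C4 bond rises to a double bond. C3-O5 is drawn as a double bond on both sides of the arrow, and C3 carries two double bonds in the product, one to C4 and one to O5. C4 keeps its hydrogen, and the open chain on the benzene ring runs from C1 through C4 and C3 to O5. A bond's progress is the share made of its change in Wiberg bond order from end to end of the path; the energies, electronic, in the gas phase, at B3LYP-D3(BJ)/def2-SVP, count from the minimum at the reactant end of the path. This step's barrier is 27.5 kcal/mol and its reaction energy +17.0 kcal/mol. The saddle point in numbers: O10-C8 2.06 Å (bond order 0.25) and C8-C3 2.06 Å (bond order 0.37). On the mean the two breaking bonds have come 66% of their way at the saddle point; the 294 steps of its class computed alike show a median of 68%, eight of ten between 66% and 73%: this step lies at the lower edge of that span, within a point of its end. Cut in two at their median reaction energy, +19.0 kcal/mol, these steps part so: the less uphill half has its saddle points at a median of 67%, the other half at 72%: in this class the bonds have come less far at the saddle points of the less uphill steps; this step is of the less uphill half. The 116 classes computed alike, cut in three by their median reaction energies: in the most downhill third (-107.7 kcal/mol to -31.9 kcal/mol) the classes' saddle points lie at a median of 27%, in the middle third at 40%, in the third at the uphill end (-6.0 kcal/mol to +37.8 kcal/mol) at 51%; this step's class, at +19.0 kcal/mol, is of the last third; for related steps textbooks know this direction, the more downhill the earlier the saddle point, as the Hammond postulate. In 80 of every 100 steps of this step's class the bond that stands in O10-C8's place is further along at the saddle point than the one in C8-C3's, in 0 the other way round; in 20 the two are level or no call can be made; in this step O10-C8 is the further along. On a next step of this step's class allow for 5 points to either side of the class's median: eight of ten or more of its steps lie within that; less far the less uphill that next step is.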